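A methyl group on nitrogen, two ester groups on the ring alkene and two neighbouring ring carbonyls are what the drawing puts around the reacting atoms: `COC(=O)[C:5]1=[C:8](C(=O)OC)[N:1](C)[C:6](=[O:9])[C:2]1=[O:7]>>COC(=O)[C:5](/[C:8](C(=O)OC)=[N:1]/C)=[C:2]=[O:7].[C-:6]#[O+:9]`. As drawn, from left to right, this step is a loss of carbon monoxide from a pyrrole-2,3-dione to an imidoylketene. The reactant is a five-membered ring of N1, C6, C2, C5 and C8. N1 carries the methyl group and is bonded to C6 and C8, an amide nitrogen with C6 as its carbonyl carbon. C6 bears O9 and is joined to C2, a ketone carbon bearing O7. On its other side C2 is bonded to C5. C5 and C8 are the two alkene carbons of the ring, and each carries a methyl ester group. Two bonds break: N1-C6 and C6-C2. These two cuts free C6 with O9 as carbon monoxide and open the ring. C6-O9, drawn double in the reactant, is drawn triple in that small molecule. In the open chain, N1-C8 rises to a double bond, an imine with the methyl group on N1 and an ester group on C8. C5-C8 drops to a single bond. C2-C5 rises to a double bond, and C2 is the central carbon of the ketene, bonded to C5 and O7, with the other ester group on C5. Every barrier here is an electronic energy at B3LYP-D3(BJ)/def2-SVP; each barrier stands above the reactant at its lowest located minimum; a solvent model enters by single points alone, on the geometries optimised in the gas phase. The barrier of this step is 42.5 kcal/mol in the gas phase, 45.1 kcal/mol in a conductor-like polarizable continuum model of toluene; the shift with the change of medium is +2.6 kcal/mol. Across the 245 steps counted in this class, this change of medium moves the barrier by +2.8 kcal/mol in the median; +2.1 kcal/mol to +3.2 kcal/mol covers eight of ten steps; this step is one of the counted; it lies within that span. If a further step of this class is in question, the barrier in the gas phase plus 2.8 kcal/mol serves as the estimate of the one in the conductor-like model of toluene, the margin being 0.7 kcal/mol (so far does the span reach from its median); the margin takes up the spread of the shift: how near a continuum model comes to a real solvent is another matter. On the present step 42.5 kcal/mol plus 2.8 kcal/mol comes out at 45.3 kcal/mol; the barrier computed in the conductor-like model of toluene is 45.1 kcal/mol; the two lie 0.2 kcal/mol apart, inside the margin; with nothing added the gap would be 2.6 kcal/mol.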